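The bonds to sort out in `C[Si](C)(C)O[C:5]1=[CH:7][S:4][C@H:6]1C>>C[Si](C)(C)O/[C:5](=[CH:6]\C)[CH:7]=[S:4]`: S4-C6 breaks, S4-C7 rises to a double bond, C5-C6 rises to a double bond, and C7-C5 drops to a single bond. No pair of atoms that starts unbonded ends up bonded.

The step drawn here, read from left to right, is a four-electron ring opening of a 2H-thiete.

Notes on the drawing. The reactant is a four-membered ring with one sulfur and three carbons. S4 is bonded to C6 and C7. C6 carries a methyl group and a hydrogen, C5 carries the trimethylsilyloxy group through its oxygen, and C7 carries a single hydrogen. The methyl group stays on C6 and the oxygen stays on C5 through the whole step, so both substituents sit directly on atoms of the changing bonds. In the product the chain runs from C6 through C5 and C7 to S4, with a double bond at each end.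

Bond orders are Wiberg bond orders in the IAO basis and charges are IAO charges, at B3LYP-D3(BJ)/def2-SVP. Open questions for this step: how far does S4-C6 stretch at the saddle point? Do the other three bonds shift along the same stretch of path, or does one wait for another? Which end of the breaking bond takes up charge? How high is the climb, and does the step end below or above the ring?

Start with the breaking bond: the ring has S4-C6 at 1.89 Å at the reactant end of the path, and the saddle point has S4-C6 at 2.48 Å at the transition state. The optimised structure there has a bond order of 0.57 for S4-C6, and S4-C6 has made 47% of its change in bond order. The other three ring bonds stand at a bond order of 1.34 for S4-C7, a bond order of 1.23 for C5-C6 and a bond order of 1.52 for C7-C5. This is a central transition state, and along the path the bonds change in one stage.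

Now the two ends of the breaking bond. S4 has 0.07 e on S4 at the reactant end of the path and then -0.08 e on S4 at the transition state. C6 has -0.14 e on C6 at the reactant end of the path and then -0.05 e on C6 at the transition state.

Next, the climb. Unless the sentence names something else, read every energy as electronic energy at ωB97M-V/def2-TZVP on geometries from B3LYP-D3(BJ)/def2-SVP in the gas phase and every barrier as measured from the reactant at its lowest located minimum. Keeping the structures of the saddle point and of the minima on both sides as B3LYP-D3(BJ)/def2-SVP gave them, the barrier in electronic energy above the reactant at its lowest located minimum in the gas phase is 22.9 kcal/mol at B3LYP-D3(BJ)/def2-SVP, 22.8 kcal/mol at B3LYP-D3(BJ)/def2-TZVP, 27.5 kcal/mol at PBE0-D3(BJ)/def2-TZVP, 28.0 kcal/mol at ωB97X-D/6-311+G(d,p) and 29.1 kcal/mol at ωB97M-V/def2-TZVP.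

Does a continuum around the molecule shift that height? Going from the gas phase to a conductor-like polarizable continuum model of acetonitrile at B3LYP-D3(BJ)/def2-SVP, in electronic energy, lowers the barrier, counted from the reactant at its lowest located minimum, by 1.1 kcal/mol. Going from the gas phase to a conductor-like polarizable continuum model of toluene at B3LYP-D3(BJ)/def2-SVP, in electronic energy, moves the barrier, counted from the reactant at its lowest located minimum, by 0.5 kcal/mol: the two values count as about the same.

The path closes at a reaction energy of -1.3 kcal/mol at ωB97M-V/def2-TZVP//B3LYP-D3(BJ)/def2-SVP in the gas phase, in electronic energy, between the reactant and the product, each at its lowest located minimum.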